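`O=[CH:7]C(O)(O)O.C[CH:3]=[CH2:4]`

Two bonds have to be made and one has to be broken: C3-H7 forms, C4-C7 forms, and C7-H7 breaks. The partners are the aldehyde `O=[CH:7]C(O)(O)O` and propene `C[CH:3]=[CH2:4]`. In the aldehyde, C7 is the carbonyl carbon; it carries the hydrogen H7 and a carbon that bears three hydroxyl groups. In propene, C4 is the terminal methylene carbon and C3 is the inner alkene carbon, the one that holds the methyl group. The product is the ketone `C[CH2:3][CH2:4][C:7](=O)C(O)(O)O`. In it the acyl carbon C7 is attached to C4, the former H7 sits on C3, and C4-C3 drops to a single bond. The whole reaction is `O=[CH:7]C(O)(O)O.C[CH:3]=[CH2:4]>>C[CH2:3][CH2:4][C:7](=O)C(O)(O)O`.

The four reacting atoms H7, C3, C4 and C7 are joined in a closed loop by the bonds that change, so the transition state contains a ring of four atoms. The drawn structures leave several things open. Do the carbon-carbon bond and the hydrogen transfer change together or one after the other? Where on the path does the transition state lie? How high is the barrier?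

Two conventions are needed for following the path. For the energies, the level is B3LYP-D3(BJ)/def2-SVP in the gas phase and the energies are given in electronic energy, unless something else is named; a barrier is counted from the complex of the two partners. For the bonds, the bond orders are of Wiberg's kind, in the IAO basis.

The thing to look at on the reactant side of the path is the distance between the acyl carbon and the methylene end, set against the position of the hydrogen on C7. The calculation gives that at 26% of the stretch of the path in which the bonds change the electronic energy at B3LYP-D3(BJ)/def2-SVP in the gas phase is 28.6 kcal/mol above the complex of the two partners, with C3-H7 at 2.18 Å (bond order 0.01), C4-C7 at 2.03 Å (0.29), C7-H7 at 1.12 Å (0.87).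

What is the sequence of the two new bonds? The calculation gives that along the path C3-H7 lags behind C4-C7. The same question arises for the new carbon-carbon bond and the bond that has to break, and here along the path C4-C7 changes before C7-H7.

The next thing to locate is the top of the profile. According to the calculation, the transition state lies at 64% of the stretch of the path in which the bonds change. The geometry optimisation yields a 40.3 kcal/mol barrier in electronic energy above the complex of the two partners at B3LYP-D3(BJ)/def2-SVP in the gas phase. A single-point energy on the same geometry yields a 41.9 kcal/mol barrier in electronic energy above the complex of the two partners at ωB97M-V/def2-TZVP//B3LYP-D3(BJ)/def2-SVP in the gas phase.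

What remains is the product end of the path. There the place of H7 between its two carbon atoms and the length of the link from C4 to the acyl carbon are the things to read. The calculation gives that at 98% of the stretch of the path in which the bonds change the electronic energy at B3LYP-D3(BJ)/def2-SVP in the gas phase is -2.8 kcal/mol above the complex of the two partners, with C3-H7 at 1.13 Å (bond order 0.87), C4-C7 at 1.51 Å (0.97), C7-H7 at 1.81 Å (0.06).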